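Which bonds have to be made and broken among the labelled atoms of `c1cc([C:2]#[N+:6][S-:3])ccc1C1CC1.Br[C:7]#[CH:1]>>Br[c:7]1[c:2](-c2ccc(C3CC3)cc2)[n:6][s:3][cH:1]1`? As drawn, from left to right, this step is a 1,3-dipolar cycloaddition of a nitrile sulfide to an alkyne. Two bonds have to be made, C2-C7 and S3-C1.

What do you have on the left? The nitrile sulfide is a chain of C2, N6 and S3: C2 is triple-bonded to N6, and N6 is singly bonded to S3. The formal charges are plus on N6 and minus on S3. C2 carries a benzene ring, and at the position para to C2 that ring bears a cyclopropyl group. S3 has N6 as its only neighbour, so you can see an open end there. The partner is bromoacetylene, two carbons joined by a triple bond, with bromine on C7 and hydrogen on C1.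

Which end bonds to which? As drawn, C2 bonds to C7, the carbon with the bromine, and S3 bonds to C1, the carbon with the hydrogen.

And what has to break? Look at every neighbour on the left, and you will find each one still attached on the right, so nothing breaks outright. What changes instead are C2-N6 and C7-C1: each is a triple bond on the left and a bond inside a ring on the right.

What is new in the product? It has a five-membered ring of C2, N6, S3, C1 and C7, drawn free of formal charges, with the aryl group on C2, bromine on C7 and hydrogen on C1. The benzene ring and the three-membered ring stand on the right as they do on the left.

Both barriers count from the separated molecules, at B3LYP-D3(BJ)/def2-SVP in the gas phase, with geometries and harmonic frequencies of that level; in this class two molecules meet at the saddle point. Zero-point energy is what a molecule's vibrations keep at absolute zero; a barrier takes in its change from starting point to saddle point. A correction of +0.3 kcal/mol leads from 7.7 kcal/mol in electronic energy to 8.0 kcal/mol with zero-point energy. 337 reactions counted for the class: a median correction of +0.5 kcal/mol, four in five between +0.3 kcal/mol and +0.8 kcal/mol. What to try on a further reaction of the class: add 0.5 kcal/mol, allow a margin of 0.3 kcal/mol; at least four cases in five stayed inside that. This reaction's own sum, 8.2 kcal/mol, misses the computed 8.0 kcal/mol by 0.2 kcal/mol: inside the margin.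

How often such an estimate holds was counted on some computed cases of the class; for further cases it may hold less often.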